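What sits on the reacting atoms? In the reactant `[H]/[N:6]=[CH:7]/[C:2]1(N)C[CH:1]1C` a three-membered carbon ring carries an amino group and an imine carbon, C7, on C2. C1, the ring neighbour of C2, carries a methyl group. C7 is doubly bonded to N6, which bears one hydrogen. The partner is dihydrogen, `[H][H]`.

Which bonds have to change to give `C[CH2:1]C/[C:2](N)=[CH:7]/[NH2:6]`? C1-Ha forms and N6-Hb forms, while Hb-Ha breaks and C1-C2 breaks, so the small ring is gone in the product. N6-C7 drops to a single bond and C2-C7 rises to a double bond. At the transition state the reacting atoms form a ring of six atoms.

What would one expect from the structures alone? The forecaster reasoned that splitting dihydrogen is costly because its bond is strong and the new bonds would be only partly made at the saddle point. It expected the opening of the small ring to take away some of this cost, and it thought that the amino group on C2 would help as well. For the geometry the forecaster pictured a clearly stretched dihydrogen and an incomplete bond from N6 to Hb. It concluded that Hb-Ha should be further along than N6-Hb.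

The energies are electronic energies at B3LYP-D3/TZVP in the gas phase, each side as the set optimised it, each molecule on its own: the energies and the saddle point come from the RGD1 data set, which assigned the saddle point to this reaction with a trained classifier and reports no path followed from it at a DFT level. Ours are the bond orders (Wiberg, IAO basis) and the IAO charges, at B3LYP-D3(BJ)/def2-SVP on the set's geometries.

How long are the four bonds at the saddle point? The optimised structure has lengths of 1.54 Å for C1-Ha and 1.64 Å for N6-Hb and 0.95 Å for Hb-Ha and 2.19 Å for C1-C2 at the transition state. For the dihydrogen distance, the forecast of 1.05 Å for Hb-Ha was 0.10 Å too long, which counts as a hit. The forecast of 1.30 Å for N6-Hb was 0.34 Å too short.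

How far has each bond come? On the ring bond: C1-C2 has made 75% of its change in bond order, and C1-C2 is further along than Hb-Ha at the transition state. The two bonds at Ha are next: Hb-Ha has made 47% of its change in bond order at the transition state, and C1-Ha has made 43% of its change in bond order. The calculation finds that at the transition state, Hb-Ha and C1-Ha are about equally far along. At nitrogen, N6-Hb has made 34% of its change in bond order at the transition state. As to Hb-Ha against N6-Hb, the blind forecast that Hb-Ha would be further along than N6-Hb at the transition state has the numbers leaning in its favour: they put Hb-Ha ahead, though not by enough on every measure for a firm call.

Which side does the saddle point look like? Over the set of bonds, the four forming and breaking bonds have made 50% of their change in bond order on average at the transition state, and this is a central transition state.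

How high is the climb? The computed energies show a barrier above the separate reactants that comes to 46.1 kcal/mol. Regarding this height, the blind forecast of 46.0 kcal/mol for the barrier was 0.1 kcal/mol too low, which counts as a hit.

How do the two sides compare? The step has a -43.6 kcal/mol reaction energy. The way back faces an 89.8 kcal/mol reverse barrier above the product. A second calculation, at the more reliable ωB97M-V/def2-TZVP//B3LYP-D3(BJ)/def2-SVP and with each molecule at its lowest located minimum, gives this step a forward barrier of 58.4 kcal/mol.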